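Question: for the addition of `C[CH:4]=[O:8]` to `C/[CH:7]=[CH:3]/N` that gives `C[C@@H]1O[C@H](C)[C@H]1N`, how high is the barrier, and what does each of the other levels of theory do to it?

Two bonds have to be made, C4-C3 and O8-C7. None has to be broken outright. C4-O8, the carbonyl double bond of the aldehyde, drops to a single bond. C3-C7, the double bond of the amine partner, drops to a single bond as well. C3 carries the amino group, while C7 and C4 each carry a methyl group. The labelled equation is `C[CH:4]=[O:8].C/[CH:7]=[CH:3]/N>>C[C@H:4]1[O:8][C@@H:7](C)[C@@H:3]1N`. In the product, carbon, oxygen, carbon and carbon make up a ring of four members. At the saddle point the reacting atoms C4, O8, C7 and C3 form a ring of four atoms.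

The saddle point and the minima on both sides were optimised at B3LYP-D3(BJ)/def2-SVP in the gas phase; each other level is a single point on those structures. What is open? How many kilocalories lie between the separated molecules and this saddle point? By how much, and in which direction, does each of the two other levels shift that number?

The convention comes before any energy: unless something else is named, an energy here is an electronic energy at B3LYP-D3(BJ)/def2-SVP in the gas phase, and a barrier is counted from the separated molecules.

The shifts are taken one level after the other. In the calculation, set against B3LYP-D3(BJ)/def2-SVP, M06-2X/def2-TZVP//B3LYP-D3(BJ)/def2-SVP raises the barrier, counted from the separated molecules, by 2.3 kcal/mol, both in electronic energy in the gas phase. For the remaining level, set against B3LYP-D3(BJ)/def2-SVP, ωB97M-V/def2-TZVP//B3LYP-D3(BJ)/def2-SVP moves the barrier, counted from the separated molecules, by 0.5 kcal/mol, which counts as about the same, both in electronic energy in the gas phase.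

The barriers themselves come in the same order of levels: keeping the structures of the saddle point and of the minima on both sides as B3LYP-D3(BJ)/def2-SVP gave them, the barrier in electronic energy above the separated molecules in the gas phase is 57.2 kcal/mol at B3LYP-D3(BJ)/def2-SVP, 59.6 kcal/mol at M06-2X/def2-TZVP and 57.7 kcal/mol at ωB97M-V/def2-TZVP.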